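`[N-:8]=[N+:2]=[O:4].CC(=O)[C:6]1=[CH:5]CCCC1`

The bonds to ask about are O4-C5, N8-C6, C5-C6 and O4-N2, in this reaction as drawn: `[N-:8]=[N+:2]=[O:4].CC(=O)[C:6]1=[CH:5]CCCC1>>CC(=O)[C@:6]12CCCC[C@H:5]1[O:4][N:2]=[N:8]2`.

As drawn, from left to right, this step is a 1,3-dipolar cycloaddition of nitrous oxide to an alkene.

What stands on the left? One molecule is nitrous oxide, an open chain of three atoms, N8, N2 and O4, joined by two double bonds, with a formal negative charge on N8 and a formal positive charge on N2. The other is a six-membered carbon ring with one double bond, between C5 and C6.

What sits at the two alkene carbons? C6 carries an acetyl group and no hydrogen. C5 carries one hydrogen.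

What stands on the right? A single molecule holds the atoms of both partners. A new five-membered ring of O4, N2, N8, C6 and C5 shares the edge C5-C6 with the six-membered ring. A double bond joins N2 and N8, and the formal charges are gone.

Which bonds are new, and which are gone? O4-C5 forms, and N8-C6 forms. C5-C6 drops to a single bond, and O4-N2 drops to a single bond. No pair of atoms bonded on the left comes apart on the right.

Which end goes where? Oxygen sits on the carbon with the hydrogen, and nitrogen on the carbon with the acetyl group. Both of these carbons are drawn as stereocentres in the product.

The geometries come from B3LYP-D3(BJ)/def2-SVP and stay the same at both levels; electronic energies in the gas phase are used throughout; by reaction energy is meant the difference between the separate, relaxed molecules of the two sides. The reaction energy of this step is -3.9 kcal/mol at B3LYP-D3(BJ)/def2-SVP, -8.7 kcal/mol at ωB97M-V/def2-TZVP; the shift is -4.8 kcal/mol. Over 152 counted steps of this class, the median shift is -5.0 kcal/mol and eight of ten fall between -6.2 kcal/mol and -3.9 kcal/mol; among those counted, this step lies inside that span. On a further step of the class, its reaction energy at B3LYP-D3(BJ)/def2-SVP less 5.0 kcal/mol stands for the one at ωB97M-V/def2-TZVP, usually to within 1.2 kcal/mol, as far as that span reaches from the median; the margin is on the shift between the two levels alone, not on how accurate either level is. Applied to this step, the rule turns -3.9 kcal/mol into -8.9 kcal/mol (less 5.0 kcal/mol), against -8.7 kcal/mol at ωB97M-V/def2-TZVP; the two values lie 0.2 kcal/mol apart, inside the margin.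

How often such an estimate holds was counted on some computed cases of the class; for further cases it may hold less often.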